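The two bonds to be made in `C/[CH:4]=[S+:9]/[O-:5].CC(=O)O[C:1]1=[CH:2]CCCC1>>CC(=O)O[C@@:1]12CCCC[C@@H:2]1[O:5][S:9][C@@H:4]2C` are C4-C1 and O5-C2. As drawn, from left to right, this step is a 1,3-dipolar cycloaddition of a sulfine (a thiocarbonyl oxide) to an alkene. The ring that holds the reacting double bond sits under the dipole's middle atom, and the group on that ring's reacting carbon points away from that atom; this sulfine has two forms, and this step starts from the one with the larger group on carbon across from the oxygen; its barrier and reaction energy count from that form alone. In the sulfine, C4 carries a methyl group and one hydrogen and is double-bonded to S9, which bears a formal positive charge. O5 is singly bonded to S9 and bears a formal negative charge. The alkene partner is a six-membered carbocycle whose double bond joins C1 and C2. C1 carries the oxygen of an acetate ester, C2 carries one hydrogen, and the other four ring atoms are methylene groups. C4-S9 drops to a single bond and C1-C2 drops to a single bond. The product carries no formal charges. Its ring of five atoms consists of C1, C2, O5, S9 and C4, and it is fused to the six-membered carbocycle through the C1-C2 bond. In this bicyclic product, S9 is bonded to one oxygen and one carbon. C1, C2 and C4 are stereocentres as drawn, and C1 bears no hydrogen. The level is B3LYP-D3(BJ)/def2-SVP throughout, and the kind of energy is electronic; barriers are heights above the separated molecules; nothing was optimised in a solvent model: the gas-phase geometries are kept, and the energy in such a model is computed on them as they are. The barrier of this step is 11.9 kcal/mol in the gas phase, 13.3 kcal/mol in a conductor-like polarizable continuum model of toluene: the change of medium shifts the barrier by +1.4 kcal/mol. With 492 steps of this class counted, the median shift of the barrier is +1.3 kcal/mol; eight of ten lie between +0.7 kcal/mol and +1.9 kcal/mol; this step is not one of the counted; it lies within that span. For a further step that belongs to this class, the class's rule gives that step's barrier in the conductor-like model of toluene as the one in the gas phase plus 1.3 kcal/mol; the margin that goes with the estimate is 0.6 kcal/mol (so far does the span reach from its median); no error of a continuum model is in that margin, only the spread of the shift. With this step's own numbers the rule reads 11.9 kcal/mol plus 1.3 kcal/mol, or 13.2 kcal/mol; computed in the conductor-like model of toluene, the barrier is 13.3 kcal/mol, a distance of 0.1 kcal/mol, inside the margin; had nothing been added, 1.4 kcal/mol would lie between the two. Oxidised sulfur needs a larger basis than def2-SVP. With the geometries unchanged, a better level, ωB97M-V/def2-TZVP, gives this step a gas-phase barrier of 22.8 kcal/mol.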